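Which groups sit on or next to the reacting atoms in `CCC/[C:2](C)=[S+:7]/[O-:5].COC(=O)[CH:3]=[CH2:6]>>CCC[C@:2]1(C)[S:7][O:5][C@@H:3](C(=O)OC)[CH2:6]1`? The step drawn here, read from left to right, is a 1,3-dipolar cycloaddition of a sulfine (a thiocarbonyl oxide) to an alkene.

In the sulfine, C2 carries a methyl group and a propyl group and bears no hydrogen. C2 is joined by a double bond to S7, which has a formal positive charge, and S7 is joined by a single bond to O5, which has a formal negative charge. In the alkene, C3 carries one hydrogen and the methyl ester group, attached through its carbonyl carbon. C6, at the other end of the double bond, is a methylene end with two hydrogens.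

Which bonds change between these atoms? Two new bonds form, each joining one molecule to the other: C2-C6 and O5-C3. The carbon of the sulfine binds the methylene end, and the oxygen of the sulfine binds the alkene carbon that holds the ester group. C2-S7 drops to a single bond, and C6-C3 drops to a single bond.

What shape does the transition state have? In the calculation it is exo, with the ester carbonyl group s-cis to the reacting double bond beside it, and its reacting atoms C2, C6, C3, O5 and S7 form a ring of five atoms.

What is new in the product? It carries no formal charge. A saturated five-membered ring now holds three carbons and the adjacent sulfur and oxygen. C2 now bears S7, C6, the methyl group and the propyl group, and C3 bears O5, C6, the ester group and one hydrogen. Both are stereocentres as drawn.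

Electronic energies in the gas phase, barriers from the separated molecules; both levels on geometries from B3LYP-D3(BJ)/def2-SVP. At B3LYP-D3(BJ)/def2-SVP this step's barrier is 9.5 kcal/mol, at B3LYP-D3(BJ)/def2-TZVP 18.8 kcal/mol: a move by +9.3 kcal/mol. The 423 steps of its class computed alike show +9.3 kcal/mol in the median for that change, eight of ten between +7.8 kcal/mol and +11.0 kcal/mol: this step lies inside that span. What to allow for on a next step of this class computed alike: 1.7 kcal/mol around the barrier at B3LYP-D3(BJ)/def2-SVP with the class's median added, as in eight of ten or more of these steps. Held against this step: the sum, 18.8 kcal/mol, lies 0.0 kcal/mol from the barrier at B3LYP-D3(BJ)/def2-TZVP, 18.8 kcal/mol: inside the allowance.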